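`N#C[C:10]1=[C:6](c2ccccc2Cl)[O:2][C:4](=[O:8])[C:5]1=[O:3]`

Let us gather at the board and draw the ring on the left. It has five atoms: C10, C6, O2, C4 and C5. C10 carries the cyano group, C6 carries the chlorophenyl ring, and the ring double bond joins those two carbons. O2 links C6 to C4. C4 carries O8 as a carbonyl oxygen, C5 carries O3 in the same way, and C4 is bonded directly to C5. The whole step on the board reads `N#C[C:10]1=[C:6](c2ccccc2Cl)[O:2][C:4](=[O:8])[C:5]1=[O:3]>>N#C[C:10]([C:6](c1ccccc1Cl)=[O:2])=[C:5]=[O:3].[C-:4]#[O+:8]`. The step drawn here, read from left to right, is a loss of carbon monoxide from a furan-2,3-dione to an alpha-oxoketene.

Two bonds break, O2-C4 and C4-C5, and both of them end at C4, so C4 leaves with O8. In the open fragment O2-C6 rises to a double bond, C5-C10 rises to a double bond, and C10-C6 drops to a single bond; in the departing carbon monoxide C4-O8 rises to a triple bond.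

What would one expect from these structures alone? The forecaster reasoned that conjugation with the cyano group and the aryl ring should stabilize the open product. It also argued that repulsion between the neighbouring carbonyl oxygens should help the ring open. The forecaster guessed a figure for the barrier from those two arguments. The forecaster expected O2-C4 to yield first since O2 could donate into C6 and begin forming its carbonyl. The acyl fragment on C5 would then expel C4 and O8 as C4-C5 broke. That order would give a path in two stages through a single saddle. The forecaster pictured O2-C4 largely broken at the saddle and C4-C5 only starting to stretch, and it judged that the transition state would sit midway between reactant and product.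

Now we walk along the path. The setting, unless another is named: electronic energy, B3LYP-D3(BJ)/def2-SVP, the gas phase, with a barrier measured from the minimum at the reactant end of the path. The charges are IAO charges and the bond orders are of Wiberg's kind, in the IAO basis.

We put our eye on O2-C4 and C4-C5. 26% into the stretch of the path in which the bonds change, the electronic energy at B3LYP-D3(BJ)/def2-SVP in the gas phase stands at 21.8 kcal/mol above the minimum at the reactant end of the path; O2-C4 is 1.87 Å long (bond order 0.44), C4-C5 is 1.76 Å long (0.69).

In which order do the two bonds change? The blind forecast that O2-C4 would change before C4-C5 along the path holds: along the path O2-C4 changes before C4-C5.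

And do they change in one movement or in two? The forecast that the path would run in two stages does not hold: along the path the bonds change in one stage.

Where does the transition state lie? The transition state lies at 53% of the stretch of the path in which the bonds change. The blind forecast that the transition state would be central does not hold: the two breaking bonds have made 72% of their change in bond order at the transition state, on average: by that measure (under 40% early, over 60% late) it is late; where it lies on the way, in per cent of the stretch, is another measure.

For the height of the saddle, the calculation gives a 26.4 kcal/mol barrier at ωB97M-V/def2-TZVP//B3LYP-D3(BJ)/def2-SVP in the gas phase, in electronic energy, above the minimum at the reactant end of the path. Beside it stands a 28.9 kcal/mol barrier at B3LYP-D3(BJ)/def2-SVP in the gas phase, in electronic energy, above the minimum at the reactant end of the path. The blind forecast of 31.0 kcal/mol for the barrier in electronic energy above the minimum at the reactant end of the path at B3LYP-D3(BJ)/def2-SVP in the gas phase turned out 2.1 kcal/mol too high.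

We return to O2-C4 and C4-C5 on the other side of the saddle. 99% into the stretch of the path in which the bonds change, the electronic energy at B3LYP-D3(BJ)/def2-SVP in the gas phase stands at 25.4 kcal/mol above the minimum at the reactant end of the path; O2-C4 is 2.53 Å long (bond order 0.06), C4-C5 is 2.74 Å long (0.04).

From the point at 99% of that stretch the energy has 5.6 kcal/mol yet to fall to the minimum at the product end of the path. The whole step comes to a 19.8 kcal/mol reaction energy at B3LYP-D3(BJ)/def2-SVP in the gas phase, in electronic energy, between the minima at the two ends of the path. On the same geometries the more reliable ωB97M-V/def2-TZVP gives this step a reaction energy of +11.9 kcal/mol.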